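`CC[C:1]#[N+:5][CH2-:6].CC[C:3]#[C:7]C>>CC[C:1]1=[N:5][CH2:6][C:7](C)=[C:3]1CC`

`CC[C:1]#[N+:5][CH2-:6].C[C:7]#[C:3]C(F)(F)F>>CC[C:1]1=[N:5][CH2:6][C:7](C)=[C:3]1C(F)(F)F`

The two reactions shown share their class: either one, taken from left to right as drawn, is a 1,3-dipolar cycloaddition of a nitrile ylide to an alkyne.

In the ethyl member and the trifluoromethyl member alike, the left-hand side carries one and the same nitrile ylide: an ethyl group on C1, C1 triple-bonded to N5, and N5 bonded to the methylene carbon C6, with a formal positive charge on N5 and a formal negative charge on C6. Its partner on the left-hand side is an alkyne with the triple bond C3-C7 and a methyl group on C7. The right-hand side of each reaction is one molecule with a five-membered ring. That ring runs through C1, N5, C6, C7 and C3. In both members the right-hand side has two new bonds, C1-C3 and C6-C7. As drawn, no bond between two atoms is gone: C3-C7 is drawn double on the right-hand side, the carbon-nitrogen triple bond at C1 is drawn double, and the formal charges on N5 and C6 are gone. The one group that is changed stands on C3: ethyl in the ethyl member, trifluoromethyl in the trifluoromethyl member. On each side it sits directly on C3, an atom whose bonds change: an alkyne carbon on the left-hand side, a ring carbon bonded to C1 on the right-hand side.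

Both reaction energies are defined alike: the difference between the separate, relaxed molecules of the two sides, with the left-hand side subtracted; lower means further towards the negative; at 1.0 kcal/mol or less apart, two reaction energies are too close to call; the same structures, those optimised at B3LYP-D3(BJ)/def2-SVP, are used at both levels; only the level changes; the reaction energies stay electronic and in the gas phase.

The reaction energies at B3LYP/def2-SVP are -81.4 kcal/mol (the ethyl member) and -89.6 kcal/mol (the trifluoromethyl member); the trifluoromethyl member's reaction energy is the lower of the two, by 8.2 kcal/mol.

For the reaction energy at B3LYP-D3(BJ)/def2-SVP the calculation returns -90.0 kcal/mol for the ethyl member and -97.2 kcal/mol for the trifluoromethyl member: a difference of 7.2 kcal/mol, and the trifluoromethyl member lies lower.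

Subtracting the ethyl member's reaction energy from the trifluoromethyl member's gives the energy of a formal exchange: the trifluoromethyl member's reaction forwards, the ethyl member's backwards.

As the level changes, the ethyl member's reaction energy shifts by -8.6 kcal/mol, the trifluoromethyl member's by -7.6 kcal/mol; that takes the difference from -8.2 kcal/mol to -7.2 kcal/mol: a change of 1.0 kcal/mol.

From 305 reactions of this class 330 pairs were formed and counted: the median sizes are 7.0 kcal/mol for the shift of a reaction energy and 0.7 kcal/mol for the change of a difference; in eight pairs out of ten the change stays at 1.4 kcal/mol or less; ranking is possible at B3LYP/def2-SVP for 218 pairs: at B3LYP-D3(BJ)/def2-SVP the ranking comes out the same in 161, opposite in 1, too close to call in 56; this pair was itself counted for the class.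

Given a further pair from this class, no correction is applied: the difference at B3LYP/def2-SVP is taken over at B3LYP-D3(BJ)/def2-SVP, and eight times out of ten that misses by 1.4 kcal/mol or less; the ranking is kept in 161 of 218 ranked pairs; one reaction energy alone shifts by 7.0 kcal/mol in the median, at least double the 0.7 kcal/mol of a difference; what is measured is the change of level, not the error of either level.

The rule, applied to this pair, misses by 1.0 kcal/mol, within the 1.4 kcal/mol allowed; the trifluoromethyl member stays the lower member, at B3LYP/def2-SVP and at B3LYP-D3(BJ)/def2-SVP.

How often such an estimate holds was counted on some computed cases of the class; for further cases it may hold less often.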